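Start with the groups on and next to the reacting atoms in this reaction: `[CH2:1]=[S+:7][O-:6].C[C:8]#[C:2]c1ccc([N+](=O)[O-])cc1>>C[C:8]1=[C:2](c2ccc([N+](=O)[O-])cc2)[O:6][S:7][CH2:1]1`. As drawn, from left to right, this step is a 1,3-dipolar cycloaddition of a sulfine (a thiocarbonyl oxide) to an alkyne. What do you see on the left? The sulfine is a chain of three atoms. C1 is a methylene carbon with two hydrogens. It is joined by a double bond to S7, which carries a formal plus charge, and S7 is joined by a single bond to O6, which carries a formal minus charge. And the alkyne? Its triple bond runs between C8 and C2, and you can tell the two ends apart at once. C8 bears a methyl group. C2 bears a phenyl ring, and that ring carries a nitro group para to the alkyne. The sulfine offers two ends, C1 and O6, and the alkyne offers two carbons. Which end goes to which carbon? The labels tell you: C1 bonds to C8, the carbon with the methyl group, and O6 bonds to C2, the carbon with the aryl ring. Two bonds form, then: C1-C8 and O6-C2. What becomes of the multiple bonds? C1-S7 drops to a single bond. C8-C2, a triple bond as drawn on the left, is a double bond on the right. At the saddle point of this step, the reacting atoms C1, S7, O6, C2 and C8 form a ring of five atoms. The product is a neutral five-membered ring, with the formal charges on S7 and O6 gone. C2 now bears O6 and the aryl ring, and C8 bears the methyl group and C1. On geometries from B3LYP-D3(BJ)/def2-SVP throughout: electronic energies in the gas phase, with barriers from the separated molecules. -7.2 kcal/mol: by so much this step's barrier moves from B3LYP/def2-SVP, 19.2 kcal/mol, to B3LYP-D3(BJ)/def2-SVP, 12.0 kcal/mol. Over 511 steps of the class, computed alike, that change has a median of -8.9 kcal/mol; its middle eight tenths run from -10.6 kcal/mol to -6.8 kcal/mol: this step lies inside that span. Add the class's median to a barrier at B3LYP/def2-SVP: in eight of ten or more of these steps the sum lay within 2.1 kcal/mol of the barrier at B3LYP-D3(BJ)/def2-SVP; on a next step of the class allow for as much. Tried on this step: 10.3 kcal/mol expected, 12.0 kcal/mol found at B3LYP-D3(BJ)/def2-SVP: off by 1.7 kcal/mol, inside the allowance. With the geometries unchanged, a better level, ωB97M-V/def2-TZVP, gives this step a barrier of 23.2 kcal/mol.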